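On seeing `c1cc([C@]2(c3c(C[N:8](C)C2)cccc3)O)ccc1.[CH3:2][Br:5]>>c1c2c(ccc1)C[N+:8](C[C@@]2(O)c1ccccc1)(C)[CH3:2].[Br-:5]`, the forecaster pictured N8 attacking C2 from the rear and expelling bromide. As drawn, the step is a halide displacement at carbon by a tertiary amine. The ring nitrogen N8 carries one methyl group in the substrate and two in the product, where it bears a formal positive charge. N8-C2 forms and C2-Br5 breaks, and bromide leaves as an anion.

The forecaster reasoned that two neutral partners would become a charge-separated ion pair with nothing around them to stabilise it. The transition state should therefore carry substantial charge separation, and that should raise the barrier. The forecaster argued that the products would lie high above the neutral partners, so the transition state should be late. It expected a clearly stretched carbon-bromine bond and a well advanced nitrogen-carbon bond. Bromide should be a good leaving group, and the tertiary nitrogen should be fairly nucleophilic. The alkyl substituents and the aromatic framework should disperse the developing positive charge. The hydroxyl group on the carbon beta to nitrogen should slightly lower that nucleophilicity. The same group might reach toward the departing bromide, but the forecaster judged that the reach would be long. The forecaster assumed that the entropy change would be small, so the free energy barrier should stay close to the electronic one.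

Now to the calculation. Behind both geometries and energies stands OrbMol v2, a neural network potential. Values are gas-phase free energy (1 atm, 298 K, low modes treated after Grimme), measured from the complex of the two partners, except where stated. How high is the barrier? The calculation arrives at a 27.7 kcal/mol barrier. The blind forecast of 20.0 kcal/mol for the barrier lies 7.7 kcal/mol under the calculated value. One initial conformer underlies the barrier.

Geometry comes next, with N8-C2-Br5 at 179° at the saddle point. The charges and the Wiberg bond orders were computed with GFN2-xTB. The two changing bonds show N8-C2 with a bond order of 0.38 at the saddle point and C2-Br5 with a bond order of 0.56. As for the two partners, the substrate has given up charge at the transition state, and the bromomethane has taken up charge at the transition state.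

The bond to bromine comes up now: the reactant has C2-Br5 measuring 1.94 Å at the reactant end of the path, and the saddle point has C2-Br5 measuring 2.46 Å in the transition structure. The forecast of 2.50 Å for C2-Br5 is 0.04 Å longer than the calculated value. For the new bond to nitrogen, the product has N8-C2 of length 1.50 Å in the path's last minimum, and the saddle point has N8-C2 at 1.94 Å in the transition structure. The forecast of 2.03 Å for N8-C2 is 0.09 Å longer than the calculated value. The potential mimics ωB97M-V in def2-TZVPD.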